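Let us start at the board with the reaction as drawn: `FC(F)(F)c1ccc([N+:8]#[C-:3])cc1.Cl[c:4]1[n:7][n:2][c:11](Cl)[n:10][n:1]1>>FC(F)(F)c1ccc([N:8]=[C:3]2[C@:4]3(Cl)[N:7]=[N:2][C@@:11]2(Cl)[N:10]=[N:1]3)cc1`.

Two bonds have to be made, C3-C4 and C3-C11, and both of them end on the same carbon, C3, the carbon of the isocyanide. No bond is drawn as breaking. Most of the rest of the bookkeeping sits in the six-membered ring of `Cl[c:4]1[n:7][n:2][c:11](Cl)[n:10][n:1]1`. In that ring C4-N1 drops to a single bond, as does C4-N7; N10-C11 drops to a single bond, as does C11-N2. N1-N10 rises to a double bond, and N2-N7 rises to a double bond. C3-N8 is drawn as a triple bond on the left of the arrow and as a double bond on the right. The chlorine atoms stay on C4 and C11, and the benzene ring with its trifluoromethyl group stays on N8.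

The step drawn here, read from left to right, is a [4+1] cycloaddition of an isocyanide to a 1,2,4,5-tetrazine.

The saddle point and the minima on both sides are optimised at B3LYP-D3(BJ)/def2-SVP, and every other level we write up here is a single point on those structures. How high is the saddle point above the two separated molecules? What number does each level put on it? And what does each level give for the reaction energy?

The level is B3LYP-D3(BJ)/def2-SVP in the gas phase, the energies are given in electronic energy and a barrier is counted from the separated molecules, unless something else is named. Our starting entry is a barrier of 11.3 kcal/mol at B3LYP-D3(BJ)/def2-SVP in the gas phase, in electronic energy, above the separated molecules. The first single point on the board carries a barrier of 16.7 kcal/mol at B3LYP/def2-SVP//B3LYP-D3(BJ)/def2-SVP in the gas phase, in electronic energy, above the separated molecules. Next we write down a barrier of 12.3 kcal/mol at M06-2X/6-311+G(d,p)//B3LYP-D3(BJ)/def2-SVP in the gas phase, in electronic energy, above the separated molecules. Beneath that entry comes a barrier of 11.1 kcal/mol at M06-2X/6-31G(d)//B3LYP-D3(BJ)/def2-SVP in the gas phase, in electronic energy, above the separated molecules. The list of barriers closes with a barrier of 13.4 kcal/mol at ωB97X-D/def2-SVP//B3LYP-D3(BJ)/def2-SVP in the gas phase, in electronic energy, above the separated molecules.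

Now the right-hand side of the arrow, in the same order of levels. We begin this second column with a -5.6 kcal/mol reaction energy at B3LYP-D3(BJ)/def2-SVP in the gas phase, in electronic energy, between the separate, relaxed molecules of the two sides. Beside it we put a 2.4 kcal/mol reaction energy at B3LYP/def2-SVP//B3LYP-D3(BJ)/def2-SVP in the gas phase, in electronic energy, between the separate, relaxed molecules of the two sides. The next entry is a -5.7 kcal/mol reaction energy at M06-2X/6-311+G(d,p)//B3LYP-D3(BJ)/def2-SVP in the gas phase, in electronic energy, between the separate, relaxed molecules of the two sides. Then comes a -7.3 kcal/mol reaction energy at M06-2X/6-31G(d)//B3LYP-D3(BJ)/def2-SVP in the gas phase, in electronic energy, between the separate, relaxed molecules of the two sides. The column closes with a -7.7 kcal/mol reaction energy at ωB97X-D/def2-SVP//B3LYP-D3(BJ)/def2-SVP in the gas phase, in electronic energy, between the separate, relaxed molecules of the two sides.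

Back to the barriers, and now we set each level against the one that gave the structures. At B3LYP-D3(BJ)/def2-SVP, in electronic energy, the D3(BJ) dispersion term lowers the barrier, counted from the separated molecules, by 5.4 kcal/mol. On the next line of the board, with B3LYP-D3(BJ)/def2-SVP as the reference, M06-2X/6-311+G(d,p)//B3LYP-D3(BJ)/def2-SVP moves the barrier, counted from the separated molecules, by no more than 1.0 kcal/mol, in electronic energy in the gas phase: the two values count as about the same. On the line beneath it, with B3LYP-D3(BJ)/def2-SVP as the reference, M06-2X/6-31G(d)//B3LYP-D3(BJ)/def2-SVP moves the barrier, counted from the separated molecules, by no more than 0.2 kcal/mol, in electronic energy in the gas phase: the two values count as about the same. And on the closing line, with B3LYP-D3(BJ)/def2-SVP as the reference, ωB97X-D/def2-SVP//B3LYP-D3(BJ)/def2-SVP gives a barrier, counted from the separated molecules, that is 2.1 kcal/mol higher, in electronic energy in the gas phase.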